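How high is the barrier of this step, when one saddle point seems to carry so many different numbers?

Start with the bonds in `O=C1CC[N+:1](=[CH2:8])[N-:5]1.CC[C:6](C)=[CH2:2]>>CC[C@@:6]1(C)[CH2:8][N:1]2CCC(=O)[N:5]2[CH2:2]1`. C8-C6 forms and N5-C2 forms. C8-N1 drops to a single bond, and C6-C2 drops to a single bond. On the left, N1 carries the formal positive charge and N5 the formal negative charge, both within a five-membered ring that also holds the carbonyl group. C8 is the methylene carbon on N1. On the alkene, C2 is the methylene end, while C6 bears a methyl and an ethyl group. The product holds two fused five-membered rings that share the N1-N5 bond. The step drawn here, read from left to right, is a 1,3-dipolar cycloaddition of an azomethine imine to an alkene. The saddle point we are discussing has the exo shape.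

So what is open? How high does this saddle point lie above the separated molecules? What becomes of that figure as the kind of energy changes? And what becomes of it when the same structures meet other levels of theory?

Let us fix a reference for the energies. Energies are given in electronic energy at ωB97M-V/def2-TZVP//B3LYP-D3(BJ)/def2-SVP in the gas phase and a barrier is counted from the separated molecules, unless something else is named. For the plain electronic energy, the calculation finds a 14.5 kcal/mol barrier in electronic energy above the separated molecules at ωB97M-V/def2-TZVP//B3LYP-D3(BJ)/def2-SVP in the gas phase.

Now walk through the kinds of energy, one at a time. Zero-point energy comes in next, with a 16.1 kcal/mol barrier in electronic energy with zero-point energy above the separated molecules at ωB97M-V/def2-TZVP//B3LYP-D3(BJ)/def2-SVP in the gas phase. The geometry's own level offers a second view of this step: going from electronic energy to electronic energy with zero-point energy at B3LYP-D3(BJ)/def2-SVP in the gas phase raises the barrier, counted from the separated molecules, by 1.6 kcal/mol. Enthalpy follows, with a 15.4 kcal/mol barrier in enthalpy above the separated molecules at ωB97M-V/def2-TZVP//B3LYP-D3(BJ)/def2-SVP in the gas phase. For that move, going from electronic energy to enthalpy at B3LYP-D3(BJ)/def2-SVP in the gas phase moves the barrier, counted from the separated molecules, by 0.9 kcal/mol: the two values count as about the same.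

The quantity that comes next is the one that enters the rate constant: what it costs to take the starting molecules to the saddle point once thermal motion at a given temperature is counted.

Harmonic vibrations give a 29.7 kcal/mol barrier in free energy (harmonic, 1 atm) above the separated molecules at ωB97M-V/def2-TZVP//B3LYP-D3(BJ)/def2-SVP in the gas phase. Here, going from electronic energy to free energy (harmonic, 1 atm) at B3LYP-D3(BJ)/def2-SVP in the gas phase raises the barrier, counted from the separated molecules, by 15.2 kcal/mol. Treating the low modes after Grimme gives a 29.8 kcal/mol barrier in free energy (low modes after Grimme, 1 atm) above the separated molecules at ωB97M-V/def2-TZVP//B3LYP-D3(BJ)/def2-SVP in the gas phase. Then comes the standard state. Harmonic vibrations now give a 27.8 kcal/mol barrier in free energy (harmonic, 1 M) above the separated molecules at ωB97M-V/def2-TZVP//B3LYP-D3(BJ)/def2-SVP in the gas phase. With the Grimme treatment, the step has a 27.9 kcal/mol barrier in free energy (low modes after Grimme, 1 M) above the separated molecules at ωB97M-V/def2-TZVP//B3LYP-D3(BJ)/def2-SVP in the gas phase. For that last choice, going from electronic energy to free energy (low modes after Grimme, 1 M) at B3LYP-D3(BJ)/def2-SVP in the gas phase raises the barrier, counted from the separated molecules, by 13.4 kcal/mol.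

Next, keep the geometries and change the level of theory. One set of structures, the saddle point and the minima on both sides as optimised at B3LYP-D3(BJ)/def2-SVP, gives a barrier in electronic energy above the separated molecules in the gas phase of 9.7 kcal/mol at B3LYP-D3(BJ)/def2-SVP, 12.9 kcal/mol at M06-2X/6-311+G(d,p), 13.3 kcal/mol at ωB97X-D/6-311+G(d,p), 15.9 kcal/mol at ωB97X-D/def2-TZVP and 14.5 kcal/mol at ωB97M-V/def2-TZVP. Now take these levels one at a time against the level of the geometries. To begin with, in electronic energy in the gas phase, the change from B3LYP-D3(BJ)/def2-SVP to M06-2X/6-311+G(d,p)//B3LYP-D3(BJ)/def2-SVP raises the barrier, counted from the separated molecules, by 3.2 kcal/mol. Then, in electronic energy in the gas phase, the change from B3LYP-D3(BJ)/def2-SVP to ωB97X-D/6-311+G(d,p)//B3LYP-D3(BJ)/def2-SVP raises the barrier, counted from the separated molecules, by 3.6 kcal/mol. Finally, in electronic energy in the gas phase, the change from B3LYP-D3(BJ)/def2-SVP to ωB97X-D/def2-TZVP//B3LYP-D3(BJ)/def2-SVP raises the barrier, counted from the separated molecules, by 6.2 kcal/mol.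

Where does the step lead?

The path shows a reaction energy of -30.9 kcal/mol in electronic energy between the minima at the two ends of the path at B3LYP-D3(BJ)/def2-SVP in the gas phase.

It also shows a reaction energy of -35.2 kcal/mol in electronic energy between the minima at the two ends of the path at ωB97M-V/def2-TZVP//B3LYP-D3(BJ)/def2-SVP in the gas phase.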